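Let us begin with the drawing on the board: `CN(Cc1c[n+]([O-])c2nc(NC(=O)c3ccc(-[c:6]4[n:3][n:11][c:2](C)[n:5][n:9]4)cc3)nc(N)c2n1)c1ccc(Cl)cc1.C1C[CH:1]=[CH:8]1>>CN(Cc1c[n+]([O-])c2nc(NC(=O)c3ccc([C@:6]45[N:3]=[N:11][C@:2](C)([N:5]=[N:9]4)[C@@H:1]4CC[C@H:8]54)cc3)nc(N)c2n1)c1ccc(Cl)cc1`. On the left stands the substrate, and at one end of it we see a six-membered ring of two carbons and four nitrogens. Reading around that ring we meet C6, N3, N11, C2, N5 and N9. C2 bears a methyl group. C6 bears a benzene ring, and that ring carries the amide that joins it to the rest of the molecule. Beside the substrate we have the cyclobutene, a four-membered ring whose one double bond is C1-C8. On the right, C6 is bonded to C8 and C2 is bonded to C1, so two bonds form. C8-C1 drops to a single bond. N11-N3 and N9-N5 are drawn as double bonds in the product, and all four nitrogens remain in it.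

Read left to right, the step is a cycloaddition of an alkene to a tetrazine, as far as the bicycle that still holds nitrogen.

What can we say from the drawing? The forecaster was shown the drawings, the bonds that change, the method and the questions, but no number. The forecaster reasoned that the four nitrogens should lower the acceptor orbital of the tetrazine. It expected the four-membered ring to raise the donor orbital of the alkene and to ease pyramidalisation at C1 and C8. The forecaster judged the methyl group on C2 a weak donor. It judged the amide on the aryl group at C6 mildly withdrawing, and it concluded that the ring should be moderately activated. The forecaster argued that contacts between the two partners would stabilise them before reaction, and it reasoned that this would add to the height of the barrier. Weighing these points, the forecaster guessed a figure for that height.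

The forecaster then turned to the two new bonds and expected both to be long at the saddle point. It reasoned that bonding at C6 would pyramidalise that carbon and cost conjugation with the aryl ring. It argued that bonding at C2 should be cheaper, and it reasoned that the aryl group should stay able to stabilise developing charge and spin at C6. The forecaster concluded that C2-C1 should be somewhat more advanced, and it expected C6-C8 to be the longer of the two.

Now we go to the calculation. Values are gas-phase electronic energy, measured from the complex of both partners. Both geometries and energies are those of OrbMol v2, which is a neural network potential. The potential approximates ωB97M-V with def2-TZVPD. Geometries and energies both carry a correction from a small network trained on like steps at the potential's target DFT level.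

How high is the step? The calculation puts it at a 14.9 kcal/mol barrier. The blind guess of 17.0 kcal/mol for the barrier lies 2.1 kcal/mol over the calculated value. The board also gets a reaction energy of -23.4 kcal/mol, between the two end minima. A single arrangement and conformer of the partners was followed, and a lower one is not ruled out.

Next we look at the bonds themselves. The charges and the Wiberg bond orders were taken from GFN2-xTB. The two new links carry a C6-C8 bond order of 0.28 in the transition state and a C2-C1 bond order of 0.31. The double bond of the cyclobutene carries a C8-C1 bond order of 1.51. In the six-membered ring, the carbon-nitrogen bonds around C6 show an N3-C6 bond order of 1.22 and a C6-N9 bond order of 1.24. Those around C2 show a C2-N11 bond order of 1.22 and a C2-N5 bond order of 1.23. The two nitrogen-nitrogen bonds show an N11-N3 bond order of 1.55 and an N9-N5 bond order of 1.54.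

What about charge between the two molecules? The cyclobutene has given up electron density at the transition state, and the substrate has taken up electron density at the saddle point.

Now the distances, and for scale we write down the product, with C6-C8 of length 1.55 Å at the end of the path and a C2-C1 distance of 1.54 Å at the product end of the path. Back on the middle picture, we find a C6-C8 length of 2.17 Å at the saddle. The guess of 2.28 Å for C6-C8 is 0.11 Å longer than the calculated value. The other new bond shows C2-C1 at 2.12 Å at the saddle. The forecast of 2.19 Å for C2-C1 is 0.07 Å longer than the calculated value.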